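Before trusting any barrier, ask what the drawings alone say. In `C/[CH:3]=[CH:9]\[NH2:4]` the amino nitrogen N4 sits directly on C9, and C9 is doubly bonded to C3, which carries a methyl group. N4 holds the hydrogen H4. In `[H]/[N:2]=[N:6]\O` two nitrogens are doubly bonded; N6 carries a hydroxyl group and N2 carries a hydrogen.

The product `[H]/[N:4]=[CH:9]/[CH:3](C)[N:6](O)[NH2:2]` then shows what has to happen. C3-N6 forms, joining the two molecules. H4-N2 forms, while N4-H4 breaks, so the hydrogen passes from one molecule to the other. N4-C9 rises to a double bond, C9-C3 drops to a single bond, and N6-N2 drops to a single bond. Following these atoms round, N4, C9, C3, N6, N2 and H4, the reacting atoms form a ring of six atoms at the saddle point.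

The drawings hold no energy. How high does this saddle point lie, and above what? A number means nothing until its convention is fixed. For everything below, the level is B3LYP-D3(BJ)/def2-SVP in the gas phase and the energies are given in electronic energy, unless something else is named; a barrier is counted from the separated molecules. The saddle point and the minima on both sides were optimised at this level, and each further level is a single point on those geometries. The search at the geometry's own level yields a 25.9 kcal/mol barrier in electronic energy above the separated molecules at B3LYP-D3(BJ)/def2-SVP in the gas phase.

How much of that value belongs to the chosen level? Take the nearest name to begin with, the same basis set. A single point there returns a 31.8 kcal/mol barrier in electronic energy above the separated molecules at B3LYP/def2-SVP//B3LYP-D3(BJ)/def2-SVP in the gas phase. Set against the starting value, going from B3LYP-D3(BJ)/def2-SVP to B3LYP/def2-SVP//B3LYP-D3(BJ)/def2-SVP, in electronic energy in the gas phase, raises the barrier, counted from the separated molecules, by 5.8 kcal/mol.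

What do the two levels with the other basis set say? One of them brings a 37.1 kcal/mol barrier in electronic energy above the separated molecules at M06-2X/def2-TZVP//B3LYP-D3(BJ)/def2-SVP in the gas phase. As for the difference, going from B3LYP-D3(BJ)/def2-SVP to M06-2X/def2-TZVP//B3LYP-D3(BJ)/def2-SVP, in electronic energy in the gas phase, raises the barrier, counted from the separated molecules, by 11.2 kcal/mol.

One level remains to be asked. It comes out with a 38.8 kcal/mol barrier in electronic energy above the separated molecules at ωB97M-V/def2-TZVP//B3LYP-D3(BJ)/def2-SVP in the gas phase. Counted against the geometry's own level, going from B3LYP-D3(BJ)/def2-SVP to ωB97M-V/def2-TZVP//B3LYP-D3(BJ)/def2-SVP, in electronic energy in the gas phase, raises the barrier, counted from the separated molecules, by 12.8 kcal/mol.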